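`CCC[C:9]([O:2][CH2:1][CH:5]=[CH2:4])=[CH2:8]`

Look at the drawn structures: an allyl group sits on O2, and C9 carries O2, a terminal methylene C8 by a double bond, and one more group. In `C=CCOC(=C)CCC` that group is a propyl chain, and in `C=CCOC(=C)c1ccc([N+](=O)[O-])cc1` it is a 4-nitrophenyl ring. The reaction as drawn for the propyl member is `CCC[C:9]([O:2][CH2:1][CH:5]=[CH2:4])=[CH2:8]>>CCC[C:9](=[O:2])[CH2:8][CH2:4][CH:5]=[CH2:1]`. The 4-nitrophenyl member reacts at the same labelled atoms. C8-C4 forms and O2-C1 breaks, and the reacting atoms form a ring of six atoms, a boat in both members.

The one change sits on C9. Neither of the two bonds that form or break ends on C9, but it stands next to O2 and next to C8, and each of those atoms holds one of them.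

The forecaster reasoned that the linkage between C9 and O2 would take on carbonyl-like character at the transition state. It mistakenly supposed that a group on C9 could then spread out negative charge and so help, but that charge sits on O2 and C8, the ends of the enolate-like unit, and cannot spread by resonance into a group on the middle carbon. On that premise, the forecaster expected the nitro-bearing ring to spread the charge better than a propyl chain. It reasoned that the ring would also give up its conjugation with the C9-C8 double bond of the reactant and that this loss would eat into the gain. The forecaster concluded that the 4-nitrophenyl member should have the lower barrier and also guessed at the size of the gap.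

Unless the sentence names something else, read every energy as electronic energy at ωB97M-V/def2-TZVP on geometries from B3LYP-D3(BJ)/def2-SVP in the gas phase and every barrier as measured from the reactant at its lowest located minimum. On the direction of the effect, the blind forecast that the 4-nitrophenyl member would have the lower barrier holds: the barrier in electronic energy above the reactant at its lowest located minimum at ωB97M-V/def2-TZVP//B3LYP-D3(BJ)/def2-SVP in the gas phase for the propyl member, 36.0 kcal/mol, is higher than that for the 4-nitrophenyl member, 33.9 kcal/mol. In size, the barrier in electronic energy above the reactant at its lowest located minimum at ωB97M-V/def2-TZVP//B3LYP-D3(BJ)/def2-SVP in the gas phase of the propyl member lies 2.1 kcal/mol above that of the 4-nitrophenyl member. For that gap, the blind forecast of 1.5 kcal/mol for the gap by which the 4-nitrophenyl member would lie below the other, both barriers taken in electronic energy above the reactant at its lowest located minimum at ωB97M-V/def2-TZVP//B3LYP-D3(BJ)/def2-SVP in the gas phase, came out 0.6 kcal/mol too small, which counts as a hit.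

Now to the transition states of the two members, bond by bond. For what comes here, charges are IAO charges and bond orders are Wiberg bond orders in the IAO basis, at B3LYP-D3(BJ)/def2-SVP. Each member has its own pair of bonds to read: at the transition state of the propyl member, O2-C1 is further along than C8-C4, and at the transition state of the 4-nitrophenyl member, O2-C1 is further along than C8-C4. Turning to distances and charges at the reacting atoms, the two members are about the same in the C8-C4 distance, the O2-C1 distance, the charge on C8, the charge on O2, the charge on C1 and the charge on C4, all at the transition state. Along the path, the transition state is central in both members. As for where the step ends, the reaction energy in electronic energy between the reactant and the product, each at its lowest located minimum at ωB97M-V/def2-TZVP//B3LYP-D3(BJ)/def2-SVP in the gas phase for the 4-nitrophenyl member, -19.7 kcal/mol, and that for the propyl member, -20.3 kcal/mol, are about the same. Read at the level of the geometries themselves, the barrier in electronic energy above the reactant at its lowest located minimum at B3LYP-D3(BJ)/def2-SVP in the gas phase for the 4-nitrophenyl member, 27.9 kcal/mol, is lower than that for the propyl member, 30.0 kcal/mol.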